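What can a sceptic claim before any energy is on the table? Only what the drawing shows: `C/[C:4]([CH3:8])=[C:9](\C1CC1)[CH:6]=[O:1]>>C[C:4](=[CH2:8])/[C:9](C1CC1)=[CH:6]\[OH:1]`. C4 carries two methyl groups, and C8 is one of them. C4 is doubly bonded to C9. C9 carries a cyclopropyl ring and C6, the carbon of an aldehyde group whose oxygen is O1. H8 sits on C8 in the reactant and on O1 in the product.

What has to happen to get from one side to the other? H8-C8 breaks and H8-O1 forms. Along the chain between them, C8-C4 rises to a double bond, C4-C9 drops to a single bond, C9-C6 rises to a double bond and C6-O1 drops to a single bond. As drawn, from left to right, this step is a [1,5] sigmatropic shift of hydrogen from a methyl group, cis to the carbonyl group, to the oxygen of an enone or enal, giving a dienol.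

The drawing gives no height for the saddle point, and a height needs a level. Which level found the structures? The saddle point and the minima on both sides were optimised at B3LYP-D3(BJ)/def2-SVP, and every other level here is a single point on those geometries. Two things stay open. How high is the barrier at each level, and what does each change of level do to it? And where does the product stand against the reactant? The level is B3LYP-D3(BJ)/def2-SVP in the gas phase, the energies are given in electronic energy and a barrier is counted from the reactant at its lowest located minimum, unless something else is named.

Take the shifts before the heights, beginning with the two levels that differ from the geometry's own in basis set alone. From B3LYP-D3(BJ)/def2-SVP to B3LYP-D3(BJ)/6-31G(d)//B3LYP-D3(BJ)/def2-SVP the barrier, counted from the reactant at its lowest located minimum, rises by 3.9 kcal/mol; both barriers are in electronic energy in the gas phase. And with the other basis set? From B3LYP-D3(BJ)/def2-SVP to B3LYP-D3(BJ)/def2-TZVP//B3LYP-D3(BJ)/def2-SVP the barrier, counted from the reactant at its lowest located minimum, rises by 1.2 kcal/mol; both barriers are in electronic energy in the gas phase.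

Three levels remain, each with a different functional and a different basis set from the geometry's own. What does the first of them do? From B3LYP-D3(BJ)/def2-SVP to PBE0-D3(BJ)/def2-TZVP//B3LYP-D3(BJ)/def2-SVP the barrier, counted from the reactant at its lowest located minimum, moves by 0.9 kcal/mol: the two values count as about the same; both barriers are in electronic energy in the gas phase. And the second? From B3LYP-D3(BJ)/def2-SVP to ωB97M-V/def2-TZVP//B3LYP-D3(BJ)/def2-SVP the barrier, counted from the reactant at its lowest located minimum, rises by 3.3 kcal/mol; both barriers are in electronic energy in the gas phase. And the third? From B3LYP-D3(BJ)/def2-SVP to ωB97X-D/6-311+G(d,p)//B3LYP-D3(BJ)/def2-SVP the barrier, counted from the reactant at its lowest located minimum, rises by 3.6 kcal/mol; both barriers are in electronic energy in the gas phase.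

A shift still leaves the height itself unstated. What are the barriers, level by level? On the geometries optimised at B3LYP-D3(BJ)/def2-SVP, the saddle point's and those of the minima on both sides, the barrier in electronic energy above the reactant at its lowest located minimum in the gas phase comes to 27.0 kcal/mol at B3LYP-D3(BJ)/def2-SVP, 30.9 kcal/mol at B3LYP-D3(BJ)/6-31G(d), 28.2 kcal/mol at B3LYP-D3(BJ)/def2-TZVP, 26.1 kcal/mol at PBE0-D3(BJ)/def2-TZVP, 30.3 kcal/mol at ωB97M-V/def2-TZVP and 30.6 kcal/mol at ωB97X-D/6-311+G(d,p).

That leaves the other side of the path, the dienol `C=C(C)/C(=C\O)C1CC1` against the enal `CC(C)=C(C=O)C1CC1`. What separates them at each level, taken in the same order? The step has a reaction energy of 9.4 kcal/mol between the reactant and the product, each at its lowest located minimum, in electronic energy at B3LYP-D3(BJ)/def2-SVP in the gas phase. Next comes a reaction energy of 13.6 kcal/mol between the reactant and the product, each at its lowest located minimum, in electronic energy at B3LYP-D3(BJ)/6-31G(d)//B3LYP-D3(BJ)/def2-SVP in the gas phase. Then stands a reaction energy of 8.6 kcal/mol between the reactant and the product, each at its lowest located minimum, in electronic energy at B3LYP-D3(BJ)/def2-TZVP//B3LYP-D3(BJ)/def2-SVP in the gas phase. The calculation continues with a reaction energy of 7.9 kcal/mol between the reactant and the product, each at its lowest located minimum, in electronic energy at PBE0-D3(BJ)/def2-TZVP//B3LYP-D3(BJ)/def2-SVP in the gas phase. After it comes a reaction energy of 8.2 kcal/mol between the reactant and the product, each at its lowest located minimum, in electronic energy at ωB97M-V/def2-TZVP//B3LYP-D3(BJ)/def2-SVP in the gas phase. The series closes with a reaction energy of 9.1 kcal/mol between the reactant and the product, each at its lowest located minimum, in electronic energy at ωB97X-D/6-311+G(d,p)//B3LYP-D3(BJ)/def2-SVP in the gas phase.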